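`[BH3-:4][O+:6]=[CH2:9]`

Boron B4 carries three hydrogens, H4 among them, and a formal negative charge. Its neighbour O6 carries a formal positive charge and is joined by a double bond to C9, a methylene end. The step as drawn is `[BH3-:4][O+:6]=[CH2:9]>>[BH2:4][O:6][CH3:9]`.

As drawn, from left to right, this step is a hydride shift from boron to carbon in the Lewis adduct of a borane and a carbonyl compound.

What has to change? The bond B4-H4 breaks, the bond H4-C9 forms, and C9-O6 drops to a single bond. On the right-hand side of the drawing both formal charges are gone.

How high a climb should this take? The forecaster reasoned that the hydrogen on B4 would be hydridic. It thought that the positive O6 would make C9 strongly electrophilic. The forecaster pictured H4 close to C9 from the start. It argued that a migrating hydrogen should bridge B4 and C9 easily, and that the attraction between the hydridic hydrogen and the cationic carbon should help it across. The forecaster concluded that the shift should come easily.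

And where should the step end? The forecaster reasoned that a weak B4-H4 bond and the carbon-oxygen pi bond would be traded for a strong H4-C9 bond and a very strong boron-oxygen bond. It expected lone-pair donation from oxygen into the empty boron orbital to add to this gain. The charge separation of the reactant should vanish as well, and the product should lie below the adduct.

What does the calculation say about the climb? Unless something else is named, an energy here is an electronic energy at ωB97M-V/def2-TZVP on geometries from B3LYP-D3(BJ)/def2-SVP in the gas phase, and a barrier is counted from the reactant at its lowest located minimum. The saddle point lies behind a barrier of 14.2 kcal/mol in electronic energy above the reactant at its lowest located minimum at ωB97M-V/def2-TZVP//B3LYP-D3(BJ)/def2-SVP in the gas phase. The blind forecast of 9.0 kcal/mol for the barrier in electronic energy above the reactant at its lowest located minimum at ωB97M-V/def2-TZVP//B3LYP-D3(BJ)/def2-SVP in the gas phase came out 5.2 kcal/mol too low.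

How much does this number depend on the method? Keeping the structures of the saddle point and of the minima on both sides as B3LYP-D3(BJ)/def2-SVP gave them, the barrier in electronic energy above the reactant at its lowest located minimum in the gas phase is 16.0 kcal/mol at B3LYP-D3(BJ)/def2-SVP, 15.4 kcal/mol at B3LYP/6-31G(d), 15.2 kcal/mol at B3LYP-D3(BJ)/6-31G(d), 15.4 kcal/mol at PBE0-D3(BJ)/def2-SVP and 14.2 kcal/mol at ωB97M-V/def2-TZVP. Each alternative can be set against the method that supplied the geometries. For the first, in electronic energy in the gas phase, the change from B3LYP-D3(BJ)/def2-SVP to B3LYP/6-31G(d)//B3LYP-D3(BJ)/def2-SVP moves the barrier, counted from the reactant at its lowest located minimum, by 0.6 kcal/mol, which counts as about the same. For the second, in electronic energy in the gas phase, the change from B3LYP-D3(BJ)/def2-SVP to B3LYP-D3(BJ)/6-31G(d)//B3LYP-D3(BJ)/def2-SVP moves the barrier, counted from the reactant at its lowest located minimum, by 0.8 kcal/mol, which counts as about the same. For the third, in electronic energy in the gas phase, the change from B3LYP-D3(BJ)/def2-SVP to PBE0-D3(BJ)/def2-SVP//B3LYP-D3(BJ)/def2-SVP moves the barrier, counted from the reactant at its lowest located minimum, by 0.6 kcal/mol, which counts as about the same.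

Where does the step lead? The calculation reports a reaction energy in electronic energy between the minima at the two ends of the path at B3LYP-D3(BJ)/def2-SVP in the gas phase that comes to -45.4 kcal/mol. Next comes a reaction energy in electronic energy between the minima at the two ends of the path at ωB97M-V/def2-TZVP//B3LYP-D3(BJ)/def2-SVP in the gas phase that comes to -45.8 kcal/mol. Beside it stands a reaction energy in electronic energy between the separate, relaxed molecules of the two sides at ωB97M-V/def2-TZVP//B3LYP-D3(BJ)/def2-SVP in the gas phase that comes to -45.8 kcal/mol. The blind forecast of -37.0 kcal/mol for the reaction energy in electronic energy between the separate, relaxed molecules of the two sides at ωB97M-V/def2-TZVP//B3LYP-D3(BJ)/def2-SVP in the gas phase came out 8.8 kcal/mol too high.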